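In `C1COC([C:5]2(C3OCCO3)[N:6]=[N:8][CH2:2][S:3]2)O1>>C1COC([C-:5](C2OCCO2)[S+:3]=[CH2:2])O1.[N:6]#[N:8]`, two bonds break, C2-N8 and N6-C5, and no pair of atoms that stands apart on the left is joined by a new bond on the right. As drawn, from left to right, this step is a loss of dinitrogen from a 2,5-dihydro-1,3,4-thiadiazole to a reactive thiocarbonyl ylide, which goes on to a thiirane in the Barton-Kellogg olefination. The left side is a single molecule, built on a five-membered ring whose atoms run C5, N6, N8, C2, S3. Within that ring N6 and N8 share a double bond, and C2 is a methylene carbon. C5 carries four bonds: one to N6, one to S3, and one to each of two dioxolane rings. Each dioxolane ring has two oxygens and three carbons, and the carbon between the oxygens, which bears one hydrogen, is the one attached to C5. The right side has two molecules. One is dinitrogen, in which N6 and N8 are bound to each other by a triple bond and to nothing else. The other is an open chain in which S3 stands between the methylene carbon C2 and C5. C2-S3 rises to a double bond, and S3 carries a formal positive charge. C5 carries a formal negative charge, and its three bonds go to S3 and to the two dioxolane rings. The two formal charges cancel, and this molecule is neutral overall. All energies are electronic energies in the gas phase; one set of geometries, optimised at B3LYP-D3(BJ)/def2-SVP, serves both levels; a reaction energy is the difference between the separate, relaxed molecules of the two sides. At B3LYP/def2-SVP this step's reaction energy is 7.7 kcal/mol; at B3LYP-D3(BJ)/def2-SVP it is 12.0 kcal/mol: the reaction energy shifts by +4.3 kcal/mol. Over 31 counted steps of this class, shifts run from +3.3 kcal/mol to +6.1 kcal/mol in eight cases of ten, with a median of +5.2 kcal/mol; this step is among those counted and lies inside that span. As to a further step of the class, the estimate of the reaction energy at B3LYP-D3(BJ)/def2-SVP is the value at B3LYP/def2-SVP plus 5.2 kcal/mol, allowing 1.9 kcal/mol (how far the span above reaches from its median); that margin is on the change of level alone. This step by the rule: 7.7 kcal/mol plus 5.2 kcal/mol comes to 12.9 kcal/mol; the calculation at B3LYP-D3(BJ)/def2-SVP has 12.0 kcal/mol; 0.9 kcal/mol apart, inside the margin. B3LYP-D3(BJ)/def2-SVP puts this step's reaction energy too high: on the same geometries ωB97M-V/def2-TZVP gives +6.5 kcal/mol.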